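`C[C:4]1=[C:9](c2ccccc2)[C@@H:11]2[O:10][C:5](=O)[C@@:2]1(F)[CH:8]=[CH:6]2`

Bonds to break: C2-C5 and C11-O10, in `C[C:4]1=[C:9](c2ccccc2)[C@@H:11]2[O:10][C:5](=O)[C@@:2]1(F)[CH:8]=[CH:6]2>>O=[C:5]=[O:10].C[c:4]1[c:2](F)[cH:8][cH:6][cH:11][c:9]1-c1ccccc1`; none has to be made between atoms that start out unbonded. As drawn, from left to right, this step is a retro-Diels-Alder loss of carbon dioxide from the bicyclic adduct of a 2-pyrone and an alkyne. The reactant `C[C:4]1=[C:9](c2ccccc2)[C@H:11]2[CH:6]=[CH:8][C@:2]1(F)[C:5](=O)[O:10]2` has two bridgeheads, C2 and C11, linked by three two-atom bridges. C2 carries a fluorine and C11 a hydrogen. One bridge is the ring ester: C5 bears the carbonyl oxygen and is bound to C2, while O10 joins C5 to C11. The second bridge is the double bond C4-C9, with a methyl group on C4 and a phenyl group on C9; C4 is bound to C2, and C9 to C11. The third bridge is the double bond C8-C6, with one hydrogen at each end; C8 is bound to C2, and C6 to C11. Both breaking bonds run from a bridgehead to the ester bridge, one at each end of it. C5 and O10 leave as carbon dioxide, `O=[C:5]=[O:10]`, in which O10-C5 rises to a double bond. What is new in `C[c:4]1[c:2](F)[cH:8][cH:6][cH:11][c:9]1-c1ccccc1` is a benzene ring made of C2, C4, C9, C11, C6 and C8. C2-C8, C2-C4, C6-C11 and C11-C9 gain double-bond character, and C4-C9 and C8-C6, drawn double in the reactant, become bonds of that ring. The ring carries fluorine on C2, next to the methyl group on C4, and the phenyl group on C9 on the other side of that methyl group, which makes the product a biphenyl. Geometries from B3LYP-D3(BJ)/def2-SVP; on them electronic energies in the gas phase, barriers from the reactant at its lowest located minimum. This step's barrier reads 19.7 kcal/mol at M06-2X/def2-TZVP and 19.1 kcal/mol at ωB97M-V/def2-TZVP, a move by -0.6 kcal/mol. For that change the class's median is -0.4 kcal/mol over 357 steps computed alike; eight of ten lie between -0.7 kcal/mol and -0.1 kcal/mol; this step lies inside that span. What carries over to a next step computed alike is the barrier at M06-2X/def2-TZVP plus the class's median, with an allowance of 0.3 kcal/mol, as an estimate of the barrier at ωB97M-V/def2-TZVP: of the steps counted, eight of ten or more bear that out. Left as it stands, this step's 19.7 kcal/mol at M06-2X/def2-TZVP lies 0.6 kcal/mol from its barrier at ωB97M-V/def2-TZVP; once the median is added the distance is 0.2 kcal/mol (the sum: 19.3 kcal/mol): within the allowance. This step is itself among the 357 steps counted.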